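What sits on the reacting atoms before anything moves? The reaction as drawn is `C=CC[N+:6](=[CH2:3])[O-:2].CCC[CH:5]=[CH2:4]>>C=CC[N:6]1[CH2:3][C@H:5](CCC)[CH2:4][O:2]1`. N6 carries an allyl group and the formal positive charge, O2 bears the formal negative charge, and C3 is a bare methylene. On the alkene, C5 carries a propyl group and C4 is a terminal methylene. As drawn, from left to right, this step is a 1,3-dipolar cycloaddition of a nitrone to an alkene. The drawing demands two new bonds: C3-C5 and O2-C4 form, while C3-N6 and C5-C4 each drop to a single bond. The product `C=CC[N:6]1[CH2:3][C@H:5](CCC)[CH2:4][O:2]1` is a five-membered ring of O2, N6, C3, C5 and C4.

How high should the climb be? The forecaster reasoned that a bare methylene at C3 would make a small, reactive dipole. It reasoned that the plain alkene would offer no strong polarization to pull the orbital energies together. The barrier should then be that of a plain alkene meeting this dipole, somewhat lower than with a carbon substituent on C3. And where should the product lie? The forecaster reasoned that two pi bonds would be traded for two sigma bonds. It expected the product side to lie well below the reactants.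

The saddle point in question is the endo one. What has to be fixed before any height means anything? Energies are given in electronic energy at ωB97M-V/def2-TZVP//B3LYP-D3(BJ)/def2-SVP in the gas phase and a barrier is counted from the separated molecules, unless something else is named. The saddle point comes out with a 13.8 kcal/mol barrier at ωB97M-V/def2-TZVP//B3LYP-D3(BJ)/def2-SVP in the gas phase, in electronic energy, above the separated molecules. The blind forecast of 14.0 kcal/mol for the barrier in electronic energy above the separated molecules at ωB97M-V/def2-TZVP//B3LYP-D3(BJ)/def2-SVP in the gas phase lies 0.2 kcal/mol over the calculated value and counts as a hit.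

Is that figure the whole answer? Change the kind of energy and ask again. With zero-point energy the calculation has a 15.4 kcal/mol barrier at ωB97M-V/def2-TZVP//B3LYP-D3(BJ)/def2-SVP in the gas phase, in electronic energy with zero-point energy, above the separated molecules. Enthalpy brings a 14.7 kcal/mol barrier at ωB97M-V/def2-TZVP//B3LYP-D3(BJ)/def2-SVP in the gas phase, in enthalpy, above the separated molecules. Free energy comes next, as a 28.3 kcal/mol barrier at ωB97M-V/def2-TZVP//B3LYP-D3(BJ)/def2-SVP in the gas phase, in free energy (harmonic, 1 atm), above the separated molecules. The treatment of low modes after Grimme gives each vibration an entropy between that of a harmonic oscillator and that of a free rotor, closer to the rotor the softer the vibration, while zero-point energy and enthalpy stay harmonic. That treatment yields a 28.9 kcal/mol barrier at ωB97M-V/def2-TZVP//B3LYP-D3(BJ)/def2-SVP in the gas phase, in free energy (low modes after Grimme, 1 atm), above the separated molecules. The other standard state, with the low modes so treated, gives a 27.0 kcal/mol barrier at ωB97M-V/def2-TZVP//B3LYP-D3(BJ)/def2-SVP in the gas phase, in free energy (low modes after Grimme, 1 M), above the separated molecules.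

What do other levels make of the same structures? On the geometries optimised at B3LYP-D3(BJ)/def2-SVP, the saddle point's and those of the minima on both sides, the barrier in electronic energy above the separated molecules in the gas phase comes to 8.6 kcal/mol at B3LYP-D3(BJ)/def2-SVP, 12.8 kcal/mol at M06-2X/6-311+G(d,p), 14.6 kcal/mol at M06-2X/def2-TZVP, 14.9 kcal/mol at ωB97X-D/def2-TZVP and 13.8 kcal/mol at ωB97M-V/def2-TZVP.

What does a surrounding continuum change? Going from the gas phase to a conductor-like polarizable continuum model of toluene at B3LYP-D3(BJ)/def2-SVP, in electronic energy, raises the barrier, counted from the separated molecules, by 1.3 kcal/mol. A second solvent enters next, and going from the gas phase to a conductor-like polarizable continuum model of acetonitrile at B3LYP-D3(BJ)/def2-SVP, in electronic energy, raises the barrier, counted from the separated molecules, by 2.4 kcal/mol.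

Where does the step lead? The step comes to a -31.0 kcal/mol reaction energy at ωB97M-V/def2-TZVP//B3LYP-D3(BJ)/def2-SVP in the gas phase, in electronic energy, between the minima at the two ends of the path. The calculation also holds a -34.1 kcal/mol reaction energy at ωB97M-V/def2-TZVP//B3LYP-D3(BJ)/def2-SVP in the gas phase, in electronic energy, between the separate, relaxed molecules of the two sides. For the product side, the blind forecast of -31.0 kcal/mol for the reaction energy in electronic energy between the separate, relaxed molecules of the two sides at ωB97M-V/def2-TZVP//B3LYP-D3(BJ)/def2-SVP in the gas phase lies 3.1 kcal/mol over the calculated value.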